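Question: for the step `COc1ccc([N+:2]([BH3-:8])=[CH2:1])cc1>>COc1ccc([N:2]([BH2:8])[CH3:1])cc1`, what does exchanging the 4-methoxyphenyl group on N2 for a (methoxycarbonyl)methyl group, which gives `COC(=O)C[N+:2]([BH3-:8])=[CH2:1]>>COC(=O)C[N:2]([BH2:8])[CH3:1]`, do to the barrier and to the transition state?

Answer: H8-C1 forms and B8-H8 breaks, and in the same step C1-N2 drops to a single bond. H8 travels from B8 to C1, and both of these atoms are bonded to N2. The varied group stands on N2 itself, next to the atoms that gain or lose a bond, and its own bonds stay as drawn. In the 4-methoxyphenyl member N2 carries a benzene ring with the methoxy group para to N2. In the (methoxycarbonyl)methyl member a methylene carbon joins N2 to the ester group.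

How high is the barrier in each member, and in which direction does it move with the exchange? Is H8-C1 equally long at the two transition states? What happens at B8? Where does each step end?

The barrier comes before the bonds. As for the energies, here the level is ωB97M-V/def2-TZVP//B3LYP-D3(BJ)/def2-SVP in the gas phase, energies are told in electronic energy and a barrier is measured from the reactant at its lowest located minimum, save where something else is named. Between the two members, going from the 4-methoxyphenyl member to the (methoxycarbonyl)methyl member lowers the barrier in electronic energy above the reactant at its lowest located minimum at ωB97M-V/def2-TZVP//B3LYP-D3(BJ)/def2-SVP in the gas phase by 1.4 kcal/mol, from 27.5 kcal/mol to 26.1 kcal/mol. For comparison, the barrier in electronic energy above the reactant at its lowest located minimum at B3LYP-D3(BJ)/def2-SVP in the gas phase for the 4-methoxyphenyl member, 28.0 kcal/mol, and that for the (methoxycarbonyl)methyl member, 27.9 kcal/mol, are about the same.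

Now the two transition states, bond by bond; the bond orders are of Wiberg's kind, in the IAO basis, at B3LYP-D3(BJ)/def2-SVP. On the position along the path, the transition state is early in both members.

The group on N2 is a neighbour of C1, and C1 is where H8 arrives. How long is H8-C1 at each saddle point? H8-C1 at the transition state of the 4-methoxyphenyl member, 1.98 Å, is shorter than that bond at the transition state of the (methoxycarbonyl)methyl member, 2.05 Å.

B8 is a neighbour of N2 as well, and B8 is the atom that H8 leaves. What of B8-H8, and how far has each of the two bonds come? The two members are about the same in the B8-H8 distance, the share of its change in bond order that H8-C1 has made and the share of its change in bond order that B8-H8 has made, all at the transition state.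

Then the end of the step, where C1 has become a methyl carbon on N2 and B8 keeps two hydrogens. The products are `BN(C)c1ccc(OC)cc1` and `BN(C)CC(=O)OC`. What reaction energy does each member reach? The reaction energy in electronic energy between the reactant and the product, each at its lowest located minimum at ωB97M-V/def2-TZVP//B3LYP-D3(BJ)/def2-SVP in the gas phase for the (methoxycarbonyl)methyl member, -32.1 kcal/mol, is lower than that for the 4-methoxyphenyl member, -31.0 kcal/mol.

Does the H8-C1 distance at the transition state go along with the barrier here?

In this pair the lower barrier in electronic energy above the reactant at its lowest located minimum at ωB97M-V/def2-TZVP//B3LYP-D3(BJ)/def2-SVP in the gas phase goes with the longer H8-C1 distance at the transition state.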